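The bonds that form and break are read from this step: `CC1=CC(=O)C([C@@]2(C)[C@H](O)C[C:5](=[O:2])C2(C)C)=CC1=O.[RuH2:6]<-1<-2(<-[C-]#[O+])<-[NH:1](CC[P]2(C)C)CC[P]1(C)C>>CC1=CC(=O)C([C@@]2(C)[C@H](O)C[C@H:5]([O-:2])C2(C)C)=CC1=O.[RuH+:6]<-1<-2(<-[C-]#[O+])<-[NH:1](CC[P]2(C)C)CC[P]1(C)C`. By the drawing, C5-H6 forms, and Ru6-H6 breaks. What happens here is a hydride transfer from ruthenium to a carbonyl carbon, which gives an ion pair. Turning first to the metal: at the start Ru6 carries carbon monoxide and an amine pincer with two dimethylphosphino arms. Geometries and energies are those of OrbMol v2, a neural network potential. Ru6 also carries a further hydride, which stays on the metal in the end form, and the pincer nitrogen N1 carries H1. The partner is a cyclopentanone whose ketone carbon is C5 and whose ketone oxygen is O2. C5 has a ring methylene group on its one flank and a ring carbon with a pair of methyl groups on the other. The ring also holds a hydroxyl group and a quaternary carbon bearing a methyl group and a methylbenzoquinone ring. In the end form C5 carries the former H6 and is a new stereocentre, O2 is an alkoxide, and the metal centre carries a positive charge.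

The drawing leaves several questions open. Do the partners sit apart or together before the step? How far has H6 travelled at the saddle point, and how is it held between Ru6 and C5? Does H1 already engage O2 there? What becomes of H6 and H1 after the step, and do the ions part?

At the start the two drawn molecules form one complex. No bond lengths are given for the start and the end, as too few were checked. The moving hydrogen comes next. C5-H6 measures 1.63 Å in the transition structure, and at the transition state Ru6-H6 reads 1.79 Å. At the saddle point the angle Ru6-H6-C5 comes to 138°. The nitrogen side follows. At the transition state O2···H1 measures 1.84 Å, while N1-H1 stands at 1.03 Å at the saddle point. The angle N1-H1-O2 is 153° at the saddle point. The frame around them completes the shape. O2-C5 is 1.25 Å in the transition structure, and Ru6-N1 is 2.19 Å in the transition structure. Then comes the end of the step. At the end H6 still bridges to Ru6, though no bond is drawn. At the end H1 is still on N1 and holds O2, and the two ions lie together as a pair.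

The energies remain. OrbMol v2 imitates ωB97M-V/def2-TZVPD; a small network taught at this level on like steps corrected its electronic energies. Zero-point energy is not part of the electronic energies, and a hydrogen moves in this step. Energies are gas-phase electronic energy, counted from the starting minimum. The step crosses a barrier of 13.4 kcal/mol. Just one starting conformer and arrangement of the partners was followed. Counted from the start, the final form is 7.8 kcal/mol higher. The saddle point also gives a barrier that comes to 5.6 kcal/mol for the way back.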